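`Clc1ccccc1[C:9]1=[CH:5][CH:3]=[CH:8][CH2:2][S:4]1`

A chlorophenyl group, its chlorine on the benzene carbon next to the point of attachment, sits on C9, and C9 is bonded to sulfur S4 in a six-membered ring: `Clc1ccccc1[C:9]1=[CH:5][CH:3]=[CH:8][CH2:2][S:4]1>>Clc1ccccc1[C:9](/[CH:5]=[CH:3]\[CH:8]=[CH2:2])=[S:4]`. As drawn, from left to right, this step is a six-electron ring opening of a 2H-thiopyran, in which the bond from sulfur to the saturated ring carbon breaks, to an open-chain thiocarbonyl compound with a cis middle double bond. On the left, the ring is built from S4, C9, C5, C3, C8 and C2. C9 carries the aryl group and no hydrogen, and it is double-bonded to C5. C3 and C8 are joined by the other ring double bond, and C5, C3 and C8 each bear one hydrogen. C2 is the methylene carbon, linked to S4 on one side and to C8 on the other. S4 has two single bonds and no formal charge. S4-C2 breaks, and the ring opens. S4-C9 rises to a double bond, and C5-C9 drops to a single bond. C3-C5 rises to a double bond, C8-C3 drops to a single bond, and C2-C8 rises to a double bond. What is new on the right is an open chain: C9 now bears sulfur as a thiocarbonyl group, and C2 is a methylene end. Both barriers are electronic energies in the gas phase, counted from the reactant at its lowest located minimum, on geometries from B3LYP-D3(BJ)/def2-SVP. At B3LYP/def2-SVP this step's barrier is 26.5 kcal/mol, at B3LYP-D3(BJ)/def2-SVP 26.1 kcal/mol: a move by -0.4 kcal/mol. In its class 290 steps are computed alike, median move +0.1 kcal/mol; between -0.1 kcal/mol and +0.5 kcal/mol fall eight of ten moves: this step lies under the lower end of that span. In the median the class hardly moves, by +0.1 kcal/mol: what matters is the allowance; what carries over to a next step computed alike is the barrier at B3LYP/def2-SVP plus the class's median, with an allowance of 0.4 kcal/mol, as an estimate of the barrier at B3LYP-D3(BJ)/def2-SVP: for eight of ten or more of the counted steps the allowance was enough. The bare distance between this step's two barriers is 0.4 kcal/mol; the class's median added gives a sum of 26.6 kcal/mol, 0.5 kcal/mol away: outside the allowance; here the barrier at B3LYP/def2-SVP taken as it is lies nearer than the sum. This step is itself among the 290 steps counted.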